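Which bonds does this step make between its two molecules, and how does the step stand within its class? In `O=Cc1cccc([C:2]#[N+:6][S-:1])c1.Cl[C:7]#[CH:3]>>O=Cc1cccc(-[c:2]2[n:6][s:1][cH:3][c:7]2Cl)c1`, C2 bears a benzene ring that carries an aldehyde group meta to C2, C7 bears chlorine, and C3 bears hydrogen. The step drawn here, read from left to right, is a 1,3-dipolar cycloaddition of a nitrile sulfide to an alkyne. On the left, `O=Cc1cccc([C:2]#[N+:6][S-:1])c1` is the nitrile sulfide: C2 is triple-bonded to N6, N6 is singly bonded to S1, and the formal charges stand as plus on N6 and minus on S1. Its partner `[CH:3]#[C:7]Cl` is chloroethyne, with a triple bond C7-C3 between the chlorine-bearing carbon and the hydrogen-bearing one. On the right, `O=Cc1cccc(-[c:2]2[n:6][s:1][cH:3][c:7]2Cl)c1` is a single neutral molecule, an isothiazole whose five-membered ring runs S1, N6, C2, C7, C3. Two bonds are new: C2-C7 joins the nitrile carbon to the chlorine-bearing carbon, and S1-C3 joins sulfur to the hydrogen-bearing carbon. C2-N6 and C7-C3, each triple as drawn on the left, are ring bonds on the right, and each pair of atoms stays joined. The formal charges of N6 and S1 are gone from the drawing. Reaction energies are differences between the separate, relaxed molecules of the two sides; all energies are electronic energies in the gas phase; one set of geometries, optimised at B3LYP-D3(BJ)/def2-SVP, serves both levels. For this step the calculation gives a reaction energy of -85.0 kcal/mol at B3LYP-D3(BJ)/def2-SVP and of -82.5 kcal/mol at B3LYP-D3(BJ)/def2-TZVP: the reaction energy shifts by +2.5 kcal/mol. For this class (396 counted steps), the median shift is +3.0 kcal/mol and eight of ten fall between +1.8 kcal/mol and +4.3 kcal/mol; this step is among those counted and lies inside that span. For a further step of this class, the class's rule gives its reaction energy at B3LYP-D3(BJ)/def2-TZVP as the one at B3LYP-D3(BJ)/def2-SVP plus 3.0 kcal/mol, allowing 1.3 kcal/mol (how far the span above reaches from its median); the margin is on the shift between the two levels alone, not on how accurate either level is. Worked on this step, -85.0 kcal/mol plus 3.0 kcal/mol makes -82.0 kcal/mol; the value computed at B3LYP-D3(BJ)/def2-TZVP is -82.5 kcal/mol, a gap of 0.5 kcal/mol, inside the margin.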